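Notes to self on the fork from `N[C:4](=[O:8])[CH2:2][C:5](=[O:9])[OH:1]`. Reading the drawing: one methylene carbon, C2, sits between two carbonyl carbons. C4 carries the amino group and a carbonyl oxygen, O8. C5 carries a hydroxyl oxygen, O1, and a carbonyl oxygen, O9. Everything that reacts sits on or next to these two carbons.

Channel 2 is `N[C:4](=O)[CH2:2][C:5](O)=[O:9]>>N[C:4](=O)[O:9][C:5](O)=[CH2:2]`. C4-O9 forms and C2-C4 breaks. In the drawn product C2-C5 rises to a double bond and C5-O9 drops to a single bond. The carbamoyl group sits on carbon in the reactant and on oxygen in the product, an open chain, `[CH2:2]=[C:5](O)[O:9][C:4](N)=O`. The reacting atoms C2, C4, O9 and C5 make a ring of four at the saddle point.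

Channel 1 is `N[C:4](C[C:5](=O)[OH:1])=[O:8]>>N[C:4]1([OH:1])C[C:5](=O)[O:8]1`. C4-O1 forms, C5-O8 forms, C5-O1 breaks, and C4-O8 drops to a single bond. The hydroxyl group sits on C5 in the reactant and on C4 in the product, and the product `N[C:4]1([OH:1])C[C:5](=O)[O:8]1` holds a four-membered ring. Here the reacting atoms C4, O1, C5 and O8 also make a ring of four at the saddle point.

What would one say from the structures alone? The forecaster expected both barriers to be large, since both channels would need tight four-centre arrangements. The forecaster reasoned that channel 1 changes three bonds at once and would pay for a small ring and for lost amide conjugation at C4. For channel 2 the forecaster argued that the nitrogen lone pair would keep the carbamoyl carbon stabilised, and that the product would be an open chain. The forecaster thought the carbon-carbon bond would be costly to break, but it reasoned that channel 2 should have the lower barrier by a clear margin.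

Now the saddle points, geometry before energy. For channel 2 the calculation gives lengths of 1.81 Å for C4-O9 and 2.22 Å for C2-C4 at the transition state of channel 2. One convention before any talk of progress: bond orders are Wiberg bond orders in the IAO basis, at B3LYP-D3(BJ)/def2-SVP on the data set's geometries. On how far each has come: C4-O9 has made 43% of its change in bond order at the transition state of channel 2, and C2-C4 has made 70% of its change in bond order. Side by side: at the transition state of channel 2, C4-O9 is less advanced than C2-C4.

For channel 1 the calculation gives lengths of 1.79 Å for C4-O1 and 1.95 Å for C5-O8 and 2.03 Å for C5-O1 at the transition state of channel 1. The shares of change: C4-O1 has made 48% of its change in bond order, C5-O8 has made 35% of its change in bond order, and C5-O1 has made 73% of its change in bond order. For the two bonds at C5: C5-O1 is further along than C5-O8 at the transition state of channel 1. On where the saddle points sit: the transition state is central in both channels.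

Energies next, with the convention up front: what follows is electronic energy at B3LYP-D3/TZVP in the gas phase wherever nothing else is named, with each barrier counted from the reactant as the data set optimised it on its own. The energies are the RGD1 data set's own, at B3LYP-D3/TZVP; the set assigned each saddle point to its reaction with a trained classifier and reports no path followed from any of them at a DFT level; bond orders and charges are ours, at B3LYP-D3(BJ)/def2-SVP on the data set's geometries. On which barrier is which: the blind forecast that channel 2 would have the lower barrier holds: the barrier in electronic energy at B3LYP-D3/TZVP in the gas phase (above the reactant as the data set optimised it on its own) on channel 2, 70.9 kcal/mol, is lower than that on channel 1, 80.6 kcal/mol. The calculation gives the difference directly: the barrier in electronic energy at B3LYP-D3/TZVP in the gas phase (above the reactant as the data set optimised it on its own) of channel 2 lies 9.7 kcal/mol below that of channel 1. On the size of that gap: the blind forecast of 12.0 kcal/mol for the gap by which channel 2 would lie below the other, both barriers taken in electronic energy at B3LYP-D3/TZVP in the gas phase (above the reactant as the data set optimised it on its own), came out 2.3 kcal/mol too large. No winner is named among these channels: the data set holds further channels from this reactant that are not told here. For the two product sides, the calculation finds that the reaction energy in electronic energy at B3LYP-D3/TZVP in the gas phase (between the molecules of the two sides, each as the data set optimised it on its own) on channel 2, 24.2 kcal/mol, is lower than that on channel 1, 33.3 kcal/mol.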